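`CC/[CH:2]=[N+:6](/C)[O-:8].NC(=O)[CH:4]=[CH2:9]`

An ethyl group sits on C2, a methyl group on N6 and a carbamoyl group on C4 in the reaction `CC/[CH:2]=[N+:6](/C)[O-:8].NC(=O)[CH:4]=[CH2:9]>>CC[C@H:2]1[N:6](C)[O:8][CH2:9][C@H:4]1C(N)=O`.

The step drawn here, read from left to right, is a 1,3-dipolar cycloaddition of a nitrone to an alkene.

What is each molecule? On the left, `CC/[CH:2]=[N+:6](/C)[O-:8]` is the nitrone: C2 carries one hydrogen and is double-bonded to N6, which has a formal positive charge, and O8, bound to N6, has a formal negative charge. Beside it, `NC(=O)[CH:4]=[CH2:9]` is the alkene: C4 carries one hydrogen, C9 is a methylene end, and the two are double-bonded to each other. On the right, `CC[C@H:2]1[N:6](C)[O:8][CH2:9][C@H:4]1C(N)=O` is one molecule with a saturated five-membered ring, made of C2, N6, O8, C9 and C4 in that order, and N6 and O8 carry no formal charge.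

Which bonds are new? C2-C4 forms, joining the carbon that bears the ethyl group to the carbon that bears the carbamoyl group. O8-C9 forms, joining the oxygen to the methylene end.

Which bonds are gone? The C2-N6 double bond drops to a single bond, and the C4-C9 double bond drops to a single bond.

What does the drawing add at the new ring carbons? C2 and C4 are both drawn as stereocentres with a specified configuration.

The geometries come from B3LYP-D3(BJ)/def2-SVP and stay the same at both levels; by reaction energy is meant the difference between the separate, relaxed molecules of the two sides; the energies are electronic, in the gas phase.

From M06-2X/def2-TZVP to ωB97M-V/def2-TZVP this step's reaction energy goes from -31.9 kcal/mol to -33.1 kcal/mol; that is a shift of -1.2 kcal/mol.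

Among the 482 steps counted for this class, the same change of level shifts the reaction energy by -1.6 kcal/mol in the median, by -2.5 kcal/mol to -0.8 kcal/mol in eight of ten; this step is among those counted and lies inside that span.

As to a further step of the class, take 1.6 kcal/mol off its reaction energy at M06-2X/def2-TZVP to estimate the one at ωB97M-V/def2-TZVP, usually to within 0.9 kcal/mol, as far as that span reaches from the median; the margin tells how well the one level can stand in for the other in this class, not how accurate either is.

Applied to this step, the rule turns -31.9 kcal/mol into -33.5 kcal/mol (less 1.6 kcal/mol); the value computed at ωB97M-V/def2-TZVP is -33.1 kcal/mol, 0.4 kcal/mol away, inside the margin.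

How often such an estimate holds was counted on some computed cases of the class; for further cases it may hold less often.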